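`c1ccc([C:1]#[N+:7][S-:5])cc1.CS[C:3]#[CH:8]>>CS[c:3]1[c:1](-c2ccccc2)[n:7][s:5][cH:8]1`

`c1ccc([C:1]#[N+:7][S-:5])cc1.COC[C:3]#[CH:8]>>COC[c:3]1[c:1](-c2ccccc2)[n:7][s:5][cH:8]1`

The two reactions shown share their class: either one, taken from left to right as drawn, is a 1,3-dipolar cycloaddition of a nitrile sulfide to an alkyne.

The single change between the two reactions is the group on C3: a methylthio group in the methylthio member, a methoxymethyl group in the methoxymethyl member. On the left-hand side of each stands the same nitrile sulfide, with a phenyl group on C1, a triple bond from C1 to N7, a positive formal charge on N7 and a negative one on S5, beside a terminal alkyne whose triple bond joins C3 to C8, with hydrogen on C8. On the right-hand side stands one neutral molecule with a five-membered ring of C1, N7, S5, C8 and C3. Two bonds exist there that the left-hand side lacks: C1-C3 forms and S5-C8 forms, and these close the ring. The triple bonds between C1 and N7 and between C3 and C8 are gone; each of these atom pairs remains joined by a ring bond. The changed group sits directly on C3, an atom whose bonds change, on both sides. In the methylthio member its sulfur is the atom bonded to C3; in the methoxymethyl member a methylene carbon is bonded to C3, and the oxygen stands next to that carbon.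

Both reaction energies are defined alike: the difference between the separate, relaxed molecules of the two sides, with the left-hand side subtracted; at neither level is a structure relaxed again: reactants and products stand as optimised at B3LYP-D3(BJ)/def2-SVP; gas phase and electronic energy are common to the four reaction energies; a difference of 1.0 kcal/mol or less is too close to call; above that, the lower reaction energy is the more negative or less positive one.

At M06-2X/def2-TZVP the methylthio member shows a reaction energy of -78.1 kcal/mol, the methoxymethyl member one of -80.2 kcal/mol; the two differ by 2.1 kcal/mol, with the methoxymethyl member the lower.

The methylthio member's reaction energy at ωB97M-V/def2-TZVP amounts to -84.7 kcal/mol, the methoxymethyl member's to -87.1 kcal/mol, so that the methoxymethyl member lies 2.4 kcal/mol lower.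

Subtracting the methylthio member's reaction energy from the methoxymethyl member's gives the energy of a formal exchange: the methoxymethyl member's reaction forwards, the methylthio member's backwards.

On going from M06-2X/def2-TZVP to ωB97M-V/def2-TZVP the reaction energy of the methylthio member shifts by -6.6 kcal/mol, the one of the methoxymethyl member by -6.9 kcal/mol; the difference between the two changes by 0.3 kcal/mol, from -2.1 kcal/mol to -2.4 kcal/mol.

From 325 reactions of this class 434 pairs were formed and counted: signs aside, the median is 7.1 kcal/mol for a reaction energy's shift and 0.2 kcal/mol for a difference's change, and 0.6 kcal/mol bounds the change in eight pairs out of ten; for the 235 pairs that can be ranked at M06-2X/def2-TZVP, the ranking at ωB97M-V/def2-TZVP is the same in 222, reversed in none and too close to call in 13; the pairs counted for the class include this pair.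

For one more pair from the class, take the difference at ωB97M-V/def2-TZVP to be its value at M06-2X/def2-TZVP: within 0.6 kcal/mol of that value eight times out of ten; the lower member stays the lower in 222 of 235 pairs that can be ranked; single reaction energies are shifted at least twice as much, 7.1 kcal/mol against 0.2 kcal/mol in the median; agreement between the two settings is counted; the accuracy of either level is a separate matter.

For this pair the rule is off by 0.3 kcal/mol, a miss within the 0.6 kcal/mol that covers eight pairs in ten; the ranking is the same both times: the methoxymethyl member lies lower at M06-2X/def2-TZVP and at ωB97M-V/def2-TZVP.

How often such an estimate holds was counted on some computed cases of the class; for further cases it may hold less often.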